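`C=CC[N+:3](=[CH2:5])[O-:7].c1cncc([C:2]#[CH:1])c1>>C=CC[N:3]1[CH2:5][C:2](c2cccnc2)=[CH:1][O:7]1`

`C=CC[N+:3](=[CH2:5])[O-:7].C[C:2]#[CH:1]>>C=CC[N:3]1[CH2:5][C:2](C)=[CH:1][O:7]1`

As drawn, from left to right, either reaction is a 1,3-dipolar cycloaddition of a nitrone to an alkyne.

The single change between the two structures: the group on C2, a pyridine ring in the 3-pyridyl member and a methyl group in the methyl member. Everything else in the two drawings is identical. C2 is itself a reacting atom, one that gains a bond, and the group sits directly on it. In the 3-pyridyl member the six-membered ring is joined to C2 through a ring carbon, with one ring carbon between that atom and the ring nitrogen. One partner in both reactions is the same nitrone: N3 carries the formal plus charge and an allyl group, O7 carries the formal minus charge, and C5 is the methylene end, double-bonded to N3. The other partner is a terminal alkyne, with hydrogen on C1 and the varied group on C2. Two bonds form: C5-C2 and O7-C1. No bond breaks as drawn. C5-N3 drops to a single bond, and C2-C1 drops to a double bond. The allyl double bond stays as drawn. Each product is a five-membered ring running N3, C5, C2, C1, O7, with the varied group on C2 and the allyl group on N3.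

At 1.0 kcal/mol or less a gap counts as too close to call; the two barriers have the same kind of zero: the separated molecules; each structure is the one optimised in the gas phase, with the solvent model added by a single-point calculation; electronic energy and the level B3LYP-D3(BJ)/def2-SVP apply to every barrier here.

In the gas phase the barrier is 8.0 kcal/mol for the 3-pyridyl member and 10.3 kcal/mol for the methyl member: the two lie 2.3 kcal/mol apart, and the 3-pyridyl member has the lower barrier.

In a conductor-like polarizable continuum model of toluene the calculation gives 9.7 kcal/mol for the 3-pyridyl member and 12.2 kcal/mol for the methyl member; the 3-pyridyl member's is the lower by 2.5 kcal/mol.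

The change from the gas phase to the conductor-like model of toluene moves the 3-pyridyl member's barrier by +1.7 kcal/mol and the methyl member's by +1.9 kcal/mol; the methyl member's barrier less the 3-pyridyl member's makes a gap of +2.3 kcal/mol before the change and of +2.5 kcal/mol after, a move of 0.2 kcal/mol.

Over 266 counted pairs, made of 274 reactions of this class, the same change of medium moves a barrier by 2.2 kcal/mol in the median and a pair's gap by 0.2 kcal/mol, sizes without sign; eight of ten gaps move by 0.4 kcal/mol or less; 183 of the pairs have a gap that is called in the gas phase: in the conductor-like model of toluene the order is kept in 173 of these, turned round in none and too close to call in 10; this pair is among those counted.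

If a further pair of this class is in question, the gap in the conductor-like model of toluene is usually found within 0.4 kcal/mol of the gap in the gas phase; a single barrier is another matter: its median move, 2.2 kcal/mol, is at least twice the gap's, 0.2 kcal/mol; how true the continuum model is lies outside these numbers.

This pair's own move of the gap, 0.2 kcal/mol, lies within the 0.4 kcal/mol that covers eight cases of ten; the order of the two holds, with the 3-pyridyl member the lower in the gas phase as in the conductor-like model of toluene.

How often such an estimate holds was counted on some computed cases of the class; for further cases it may hold less often.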